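What has to happen to turn the two molecules of `C[CH2:6]O.NO[CH:3]=[O:4]>>C[CH:6](O)[CH:3](ON)[OH:4]` into the product, and how far does the barrier of this step depend on the calculation behind it?

Start with the bonds. C6-C3 and H6-O4 are the two bonds to make, C6-H6 is the one to break, and C3-O4 drops to a single bond. What is called its class here: steps of two public data sets, computed anew, whose bonds form, break and change in order between the same elements and in the same pattern as this one's.

Now look at what carries these atoms. One molecule is ethanol, `C[CH2:6]O`. Its C6 bears a methyl group, a hydroxyl group, another hydrogen and H6, the hydrogen that changes partners. The other molecule, `NO[CH:3]=[O:4]`, is built around one carbon, C3. This carbon bears a hydrogen, a double bond to O4 and a single bond to an oxygen. That oxygen carries an amino group, so the nitrogen stands two bonds away from C3. Neither molecule carries a charge as drawn, and neither holds a ring.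

Read the change as an addition across the double bond between C3 and O4: C6 attaches to C3, and H6, lost from C6, attaches to O4. All of these changes belong to the same step, and at its saddle point the reacting atoms C6, H6, O4 and C3 form a ring of four atoms. The hydroxyl and methyl groups on C6 and the oxygen-nitrogen unit on C3 take no part in the bond changes.

What is new in the product is the C6-C3 bond, which links a carbon bearing methyl, hydroxyl and one hydrogen to a carbon bearing a hydrogen, the oxygen-nitrogen unit and a new hydroxyl group made of O4 and the former H6.

Geometries from B3LYP-D3(BJ)/def2-SVP; on them electronic energies in the gas phase, barriers from the separated molecules. The barrier of this step: 78.9 kcal/mol at M06-2X/def2-TZVP; 80.0 kcal/mol at ωB97M-V/def2-TZVP; the move, +1.1 kcal/mol. Among the 89 steps of its class computed alike the median move is +0.6 kcal/mol; between -0.9 kcal/mol and +1.2 kcal/mol lie eight of ten: this step lies inside that span. A next step of this class computed alike: its barrier at M06-2X/def2-TZVP plus the class's median, give or take 1.5 kcal/mol, is what to expect at ωB97M-V/def2-TZVP: it held in eight of ten or more of these steps. This step's own sum, 79.5 kcal/mol, misses its barrier at ωB97M-V/def2-TZVP by 0.5 kcal/mol: within the allowance; without the median added the miss is 1.1 kcal/mol; this step is one of the 89 steps counted.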